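In `[H]/N=[C:8]1/[O:2][CH2:6][CH2:7]1`, C8 carries a double bond to a nitrogen that bears one hydrogen, and its two single bonds go to O2 and to C7. Next to it, C7 and C6 are methylene groups, and C6 ends at O2, which closes a four-membered ring of one oxygen and three carbons. Beyond that nitrogen the ring carries hydrogens alone, two on C6 and two on C7, and O2 bears nothing further. The step as drawn is `[H]/N=[C:8]1/[O:2][CH2:6][CH2:7]1>>[CH2:6]=[CH2:7].N=[C:8]=[O:2]`. This step is classed by the bonds that change in it: a carbon-carbon bond breaks, a carbon-oxygen bond breaks, a carbon-carbon single bond becomes a double bond and a carbon-oxygen single bond becomes a double bond; the other members are steps that start from one molecule, taken from two public data sets and computed anew, that share this pattern. In the steps of one class the same bonds change and the same ones share an atom; the members have at most 9 non-hydrogen atoms. Two ring bonds break, C7-C8 and C6-O2, and these two share no atom. The other two ring bonds, C6-C7 and C8-O2, each rise to a double bond, and the one molecule parts into two. The four ring atoms separate as two pairs, C6 with C7 and C8 with O2. In ethene, `[CH2:6]=[CH2:7]`, C6 and C7 are the two methylene ends. In isocyanic acid, `N=[C:8]=[O:2]`, O2 is bonded to C8 alone, and C8 bears two double bonds, one to O2 and one to nitrogen. Electronic energies in the gas phase, barriers from the minimum at the reactant end of the path; both levels on geometries from B3LYP-D3(BJ)/def2-SVP. This step's barrier reads 49.4 kcal/mol at B3LYP/def2-SVP and 48.9 kcal/mol at B3LYP-D3(BJ)/def2-SVP, a move by -0.5 kcal/mol. That move has a median of -0.5 kcal/mol in its class (99 steps computed alike) and runs from -0.8 kcal/mol to -0.2 kcal/mol in eight of ten: this step lies inside that span. Take the barrier at B3LYP/def2-SVP of a next step computed alike and add the median of its class; the barrier at B3LYP-D3(BJ)/def2-SVP should lie within 0.3 kcal/mol of that: it held in eight of ten or more of these steps. For this step the sum of 49.4 kcal/mol and the median is 48.9 kcal/mol; the barrier at B3LYP-D3(BJ)/def2-SVP is 48.9 kcal/mol, 0.0 kcal/mol away, within the allowance; without the median the distance is 0.5 kcal/mol. This step is itself among the 99 steps counted.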